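Look at the step as drawn: `C[N:4]=[N+:5]=[N-:7].N#CC[C:9]1=[CH:3]CCCC1>>C[N:4]1[N:5]=[N:7][C@H:3]2CCCC[C@@:9]12CC#N`. In the first molecule, N4 carries a methyl group and stands at one end of a chain of three nitrogens, N5 in the middle bears the positive charge, and N7 at the other end bears the negative charge and has no substituent. What about the second molecule? Its double bond C9-C3 lies in a six-membered ring; C9 carries a methylene group that bears the cyano group, and C3 carries one hydrogen. Which bonds must change? Two bonds form, N4-C9 and N7-C3. C9-C3 drops to a single bond, and so does N4-N5. The product holds a new five-membered ring, fused to the six-membered one.

The step drawn here, read from left to right, is a 1,3-dipolar cycloaddition of an azide to an alkene.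

How high is the barrier of this step, and what does that number depend on? Let us fix the convention: here the level is ωB97M-V/def2-TZVP//B3LYP-D3(BJ)/def2-SVP in the gas phase, energies are told in electronic energy and a barrier is measured from the separated molecules, save where something else is named. You get a barrier of 20.4 kcal/mol at ωB97M-V/def2-TZVP//B3LYP-D3(BJ)/def2-SVP in the gas phase, in electronic energy, above the separated molecules.

Where does the count begin? The two partners also form a complex at the reactant end of the path. Count from that complex and you get a barrier of 25.6 kcal/mol at ωB97M-V/def2-TZVP//B3LYP-D3(BJ)/def2-SVP in the gas phase, in electronic energy, above the complex of the two partners. And at the level of the geometries, how far apart do the two starting points lie? Counted from the complex of the two partners the barrier in electronic energy at B3LYP-D3(BJ)/def2-SVP in the gas phase is 7.5 kcal/mol higher than counted from the separated molecules. The depth of the complex is no sharp number here: in a double-zeta basis close partners borrow each other's basis functions, and that lowers both the complex and the transition state by a few kcal/mol against the separated molecules.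

Now keep the structures and change the level of theory. In the calculation, one set of structures, the saddle point and the minima on both sides as optimised at B3LYP-D3(BJ)/def2-SVP, gives a barrier in electronic energy above the separated molecules in the gas phase of 13.9 kcal/mol at B3LYP-D3(BJ)/def2-SVP, 13.0 kcal/mol at B3LYP-D3(BJ)/6-31G(d), 19.0 kcal/mol at B3LYP-D3(BJ)/def2-TZVP, 17.2 kcal/mol at M06-2X/6-31G(d) and 20.4 kcal/mol at ωB97M-V/def2-TZVP. Take these one at a time. With B3LYP-D3(BJ)/def2-SVP as the reference, B3LYP-D3(BJ)/6-31G(d)//B3LYP-D3(BJ)/def2-SVP moves the barrier, counted from the separated molecules, by no more than 0.9 kcal/mol, in electronic energy in the gas phase: the two values count as about the same. Next, with B3LYP-D3(BJ)/def2-SVP as the reference, B3LYP-D3(BJ)/def2-TZVP//B3LYP-D3(BJ)/def2-SVP gives a barrier, counted from the separated molecules, that is 5.1 kcal/mol higher, in electronic energy in the gas phase. Then comes the change of functional and basis: with B3LYP-D3(BJ)/def2-SVP as the reference, M06-2X/6-31G(d)//B3LYP-D3(BJ)/def2-SVP gives a barrier, counted from the separated molecules, that is 3.3 kcal/mol higher, in electronic energy in the gas phase.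

What about a continuum medium? Take four cases in turn. At B3LYP-D3(BJ)/def2-SVP, in electronic energy, a conductor-like polarizable continuum model of toluene in place of the gas phase raises the barrier, counted from the separated molecules, by 1.2 kcal/mol. Next, at B3LYP-D3(BJ)/def2-SVP, in electronic energy, the SMD (solvation model based on density) continuum model of toluene in place of the gas phase moves the barrier, counted from the separated molecules, by 0.4 kcal/mol: the two values count as about the same. Then, at B3LYP-D3(BJ)/def2-SVP, in electronic energy, a conductor-like polarizable continuum model of acetonitrile in place of the gas phase raises the barrier, counted from the separated molecules, by 2.1 kcal/mol. Finally, at B3LYP-D3(BJ)/def2-SVP, in electronic energy, the SMD (solvation model based on density) continuum model of acetonitrile in place of the gas phase raises the barrier, counted from the separated molecules, by 1.1 kcal/mol.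

Where does the step lead? The step shows a -20.1 kcal/mol reaction energy at B3LYP-D3(BJ)/def2-SVP in the gas phase, in electronic energy, between the minima at the two ends of the path. It also shows a -26.0 kcal/mol reaction energy at ωB97M-V/def2-TZVP//B3LYP-D3(BJ)/def2-SVP in the gas phase, in electronic energy, between the minima at the two ends of the path.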